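What could a forecaster see here, and what could it not see? It had the structures, the bonds that change, the level and the medium. It had no number from the calculation. The reaction as drawn is `COc1cccc([N:7]=[N+:4]=[N-:3])c1.N#C/[CH:2]=[CH:1]/C#N>>COc1cccc([N:7]2[N:4]=[N:3][C@@H:1](C#N)[C@@H:2]2C#N)c1`.

As drawn, from left to right, this step is a 1,3-dipolar cycloaddition of an azide to an alkene.

Partner A is `COc1cccc([N:7]=[N+:4]=[N-:3])c1`, which bears N3, N4 and N7, and partner B is `N#C/[CH:2]=[CH:1]/C#N`, which bears C1 and C2.

Read off the drawing, N7 carries the aryl ring, N3 is the open end of the nitrogen chain, and each of C1 and C2 bears a cyano group. Two bonds form, N7-C2 and N3-C1. In the drawn product they close a ring of five atoms.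

What has to be known beyond the drawing? There are three things: how long each new bond is at the transition state, how far along the path that point lies, and how high the barrier stands. None of them can be read from structures, so anything said at this stage is a forecast and has to be treated as one.

The forecaster reasoned that the filled orbital of partner A would feed the empty orbital of partner B. It mistakenly expected the largest coefficient of that filled orbital on N3, whereas in an azide the end with the larger coefficient is the substituted nitrogen. The forecaster wrongly judged the aryl-bearing N7 to be the less nucleophilic end, when that nitrogen is the more nucleophilic one. It expected N3-C1 to be appreciably more advanced than N7-C2 at the transition state. The forecaster pictured a short N3-C1 and a stretched N7-C2 at that point.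

On the height of the climb, the forecaster reasoned that partner A would have to bend out of its linear shape and that both carbons of partner B would have to pyramidalize. It expected the two cyano groups to make the step easier than with a plain alkene. The forecaster concluded that the transition state would be central because the bending of partner A should already be substantial.

Now each claim can be tested in turn, beginning with geometry. How far apart are the aryl-bearing nitrogen and its carbon at the saddle point? The optimised structure has N7-C2 measuring 2.02 Å at the transition state. The forecast of 2.35 Å for N7-C2 is 0.33 Å longer than the calculated value.

And the other new bond? The computed saddle point has N3-C1 measuring 2.08 Å. The forecast of 2.05 Å for N3-C1 is 0.03 Å shorter than the calculated value and counts as a hit. Side by side, N3-C1 at the transition state, 2.08 Å, is longer than N7-C2, 2.02 Å.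

Where do these two bonds end up? The product has N7-C2 measuring 1.47 Å at the product end of the path and N3-C1 measuring 1.50 Å.

A length by itself is a weak yardstick, and a second measure is needed. The bond orders are of Wiberg's kind, in the IAO basis and the charges are IAO charges, at B3LYP-D3(BJ)/def2-SVP. How much bond is present at the saddle point? The calculation shows an N7-C2 bond order of 0.40 at the transition state and an N3-C1 bond order of 0.40. The forecast that N3-C1 would be appreciably more advanced than N7-C2 does not hold, by length or by bond order. What of the bonds that the partners bring with them? They carry an N7-N4 bond order of 1.39, a C2-C1 bond order of 1.36 and an N4-N3 bond order of 2.08.

How far has the new pair come? On average the two forming bonds stand at 42% of their change in bond order, and the step has a synchronicity of 1.00 at the transition state. Is there any intermediate to worry about? The path runs in one stage, and along the path N7-C2 and N3-C1 change together. As to the look of the transition state, the blind forecast that the transition state would be central holds: the transition state is central.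

That leaves the energy, and a convention is needed before any value means anything. From here on, unless the sentence names something else, read every energy as electronic energy at ωB97M-V/def2-TZVP on geometries from B3LYP-D3(BJ)/def2-SVP in the gas phase and every barrier as measured from the separated molecules.

How do the orbitals of the two partners face each other? The gap from the HOMO of partner B to the LUMO of partner A at B3LYP-D3(BJ)/def2-SVP, 7.5 eV, is larger than the gap from the HOMO of partner A to the LUMO of partner B at B3LYP-D3(BJ)/def2-SVP, 2.9 eV. How much charge has passed between them at the saddle point? Partner A has given up 0.09 e of charge at the transition state, and partner B has taken up 0.09 e of charge at the transition state.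

What does reshaping the two molecules cost? The electronic distortion energy of partner A at B3LYP-D3(BJ)/def2-SVP in the gas phase, 24.0 kcal/mol, is larger than that of partner B, 10.9 kcal/mol. What stands against that bill? The calculation sets beside it an electronic interaction energy of -22.0 kcal/mol between the two distorted partners at the transition state at B3LYP-D3(BJ)/def2-SVP in the gas phase.

Where does the path finish? The two sides are separated by a reaction energy of -21.5 kcal/mol in electronic energy between the separate, relaxed molecules of the two sides at ωB97M-V/def2-TZVP//B3LYP-D3(BJ)/def2-SVP in the gas phase.

How high, then, is the barrier, and how much does the answer depend on the method? Keeping the structures of the saddle point and of the minima on both sides as B3LYP-D3(BJ)/def2-SVP gave them, the barrier in electronic energy above the separated molecules in the gas phase is 12.8 kcal/mol at B3LYP-D3(BJ)/def2-SVP, 16.5 kcal/mol at B3LYP-D3(BJ)/def2-TZVP, 20.1 kcal/mol at M06-2X/def2-TZVP, 17.0 kcal/mol at ωB97X-D/6-311+G(d,p) and 17.3 kcal/mol at ωB97M-V/def2-TZVP. The blind forecast of 15.0 kcal/mol for the barrier in electronic energy above the separated molecules at ωB97M-V/def2-TZVP//B3LYP-D3(BJ)/def2-SVP in the gas phase lies 2.3 kcal/mol under the calculated value.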